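The dimethoxymethyl member: `COC(OC)[C@H](C)[c:4]1[n:3][s:8][c:7](=O)[o:9]1>>COC(OC)[C@H](C)[C:4]#[N+:3][S-:8].O=[C:7]=[O:9]`

The (trimethylsilyl)methyl member: `C[C@H](C[Si](C)(C)C)[c:4]1[n:3][s:8][c:7](=O)[o:9]1>>C[C@H](C[Si](C)(C)C)[C:4]#[N+:3][S-:8].O=[C:7]=[O:9]`

The two reactions shown share their class: either one, taken from left to right as drawn, is a loss of carbon dioxide from a 1,3,4-oxathiazol-2-one to a nitrile sulfide.

The dimethoxymethyl member and the (trimethylsilyl)methyl member both have one molecule on the left-hand side, and it carries the same five-membered ring, made of an oxygen, a sulfur, a nitrogen and two carbons. Going round by the labels, the ring runs C4, N3, S8, C7, O9 and back to C4, with a carbonyl oxygen outside the ring on C7. The right-hand side of each member has two molecules: carbon dioxide, made of C7, O9 and the carbonyl oxygen, and an open chain that ends in C4, N3 and S8. In both members C4-O9 breaks and S8-C7 breaks. The right-hand side has no new bond between atoms that were apart on the left-hand side. Its changes lie in bonds already there: C7-O9 rises to a double bond, C4-N3 is drawn as a triple bond, N3 carries a positive formal charge and S8 a negative one. The one changed group stands on the carbon bonded to C4: a dimethoxymethyl group in the dimethoxymethyl member, a (trimethylsilyl)methyl group in the (trimethylsilyl)methyl member. On both sides of each reaction it is further off, one carbon away from C4.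

A difference of 1.0 kcal/mol or less is too close to call; above that, the lower reaction energy is the more negative or less positive one; both reaction energies are defined alike: the difference between the separate, relaxed molecules of the two sides, with the left-hand side subtracted; reactants and products keep the structures optimised at B3LYP-D3(BJ)/def2-SVP, where their harmonic frequencies are computed as well; the four reaction energies are computed at B3LYP-D3(BJ)/def2-SVP for the gas phase; free energy is meant at 298.15 K, with each molecule as an ideal gas at 1 atm; two product molecules have more free motion than the one reactant had, and only the free energy counts that gain of entropy.

In electronic energy the dimethoxymethyl member shows a reaction energy of 15.2 kcal/mol, the (trimethylsilyl)methyl member one of 16.3 kcal/mol: the dimethoxymethyl member is lower in reaction energy by 1.1 kcal/mol.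

The reaction energies in free energy are 1.2 kcal/mol (the dimethoxymethyl member) and 1.6 kcal/mol (the (trimethylsilyl)methyl member); the two differ by 0.4 kcal/mol: too close to call.

The difference, the (trimethylsilyl)methyl member's reaction energy less the dimethoxymethyl member's, is what a formal exchange would cost or give: the (trimethylsilyl)methyl member's reaction forwards together with the dimethoxymethyl member's backwards.

As the kind of energy changes, the dimethoxymethyl member's reaction energy shifts by -14.0 kcal/mol, the (trimethylsilyl)methyl member's by -14.7 kcal/mol; that takes the difference from +1.1 kcal/mol to +0.4 kcal/mol: a change of 0.7 kcal/mol.

For 189 counted pairs from 157 reactions of the class, the median shift of a reaction energy is 14.0 kcal/mol in size, the median change of a difference 0.2 kcal/mol; eight in ten differences change by 0.5 kcal/mol or less; for the 50 pairs that can be ranked in electronic energy, the ranking in free energy is the same in 43, reversed in none and too close to call in 7; the pairs counted for the class include this pair.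

Looking ahead to the next pair of this class, the difference in electronic energy is kept as the estimate in free energy, with 0.5 kcal/mol either way covering eight cases out of ten; the ranking is kept in 43 of 50 ranked pairs; for a single reaction energy the median shift is 14.0 kcal/mol: at least twice a difference's 0.2 kcal/mol; whether the harmonic treatment is right in itself, these counts do not say.

Carried over unchanged, this pair's difference would be off by 0.7 kcal/mol, outside the 0.5 kcal/mol allowed; the dimethoxymethyl member lies lower in electronic energy, while in free energy no lower member can be named.

How often such an estimate holds was counted on some computed cases of the class; for further cases it may hold less often.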